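Which groups sit on or next to the reacting atoms? The step as drawn is `CCC[CH2:7][CH2:9][S@:2](C)=[O:4]>>CCC[CH:7]=[CH2:9].C[S:2][OH:4]`.

The step drawn here, read from left to right, is a sulfoxide syn elimination.

What are the molecules on the two sides? On the left stands `CCC[CH2:7][CH2:9][S@:2](C)=[O:4]`, a sulfoxide with a straight chain of five carbons and a methyl group on sulfur S2. On the right stand two molecules: the terminal alkene `C=CCCC` and methanesulfenic acid `CSO`.

What sits at the reacting atoms? C9 is a methylene group bonded to S2. C7, the next carbon along the chain, is also a methylene group, and it bears a propyl chain and H7. S2 is drawn as a stereocentre, with O4 double-bonded to it.

Which bonds are gone, and which are new? C9-S2 breaks and H7-C7 breaks. H7-O4 forms. C7-C9 rises to a double bond, and the sulfur-oxygen bond is drawn single on the right.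

Both reaction energies are differences between the separate, relaxed molecules of the two sides, product side less reactant side; the level is B3LYP-D3(BJ)/def2-SVP in the gas phase, for geometries and harmonic frequencies too; the class is one in which one molecule becomes two; each species counts as an ideal gas at 1 atm, 298.15 K. This step's reaction energy: 12.5 kcal/mol in electronic energy, -3.6 kcal/mol in free energy; the correction is -16.1 kcal/mol. -13.7 kcal/mol is the entropy term by itself: splitting one molecule into two trades vibration for translation and rotation; the rest of the correction, -2.4 kcal/mol, is zero-point energy and thermal enthalpy.

Taking every class together, over 8,144 computed steps in which one molecule becomes two, none larger than 24 non-hydrogen atoms, the corrections have their median at -15.1 kcal/mol; -17.1 kcal/mol to -13.3 kcal/mol holds four in five; for a similar step of a class not counted here: take 15.1 kcal/mol off its electronic reaction energy; margin 2.0 kcal/mol. That margin comes from the steps counted, most of which lose a small molecule, and does not hold for every class: many steps that split a molecule take off about 18 kcal/mol. In this one class 93 steps are counted: median correction -15.5 kcal/mol, four fifths of them between -17.1 kcal/mol and -14.4 kcal/mol; this step lies inside that range. With the class known, take 15.5 kcal/mol off a further step's electronic reaction energy to get the one in free energy, with a margin of 1.6 kcal/mol, as far as that range reaches from the median; such a margin covers the correction alone and says nothing of how accurate either reaction energy is.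

The coarser rule, worked on this step, gives -2.6 kcal/mol where the calculation has -3.6 kcal/mol: 1.0 kcal/mol apart, inside the coarser rule's margin of 2.0 kcal/mol. The class's rule on this step: 12.5 kcal/mol less 15.5 kcal/mol gives -3.0 kcal/mol, 0.6 kcal/mol from the computed -3.6 kcal/mol, inside the class's margin of 1.6 kcal/mol; the nearer estimate is the class's.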